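`CS(=O)(=O)[N:9]=[N+:1]=[N-:2].O=C1CCC[CH:7]=[CH:5]1`

I start with the ring of five atoms in which the bonds change: N9, N1, N2, C5 and C7. I write the step down as drawn: `CS(=O)(=O)[N:9]=[N+:1]=[N-:2].O=C1CCC[CH:7]=[CH:5]1>>CS(=O)(=O)[N:9]1[N:1]=[N:2][C@@H:5]2C(=O)CCC[C@H:7]12`. Now I read the left side. N9 carries the methylsulfonyl group through its bond to sulfur. N1 is the middle nitrogen of the chain, and N2 is its end. On the right of the plus sign stands a six-membered ring ketone. C5 and C7 are joined by the ring's double bond, and C5 is bonded to the carbonyl carbon.

Next I compare both sides of the arrow. Two bonds form: N9-C7 and N2-C5. N9-N1 drops to a single bond. C7-C5 drops to a single bond too. C5 and C7 now belong to both rings of the product, `CS(=O)(=O)N1N=N[C@@H]2C(=O)CCC[C@@H]21`.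

As drawn, from left to right, this step is a 1,3-dipolar cycloaddition of an azide to an alkene.

That leaves three open questions. How high is the saddle point? How far does that number move when the geometries stay and only the level of theory changes? Where do the two ends of the path lie relative to each other?

I need an energy now. Unless the sentence names something else, read every energy as electronic energy at ωB97M-V/def2-TZVP on geometries from B3LYP-D3(BJ)/def2-SVP in the gas phase and every barrier as measured from the separated molecules.

For the first question, the step carries a barrier of 17.4 kcal/mol above the separated molecules, in electronic energy at ωB97M-V/def2-TZVP//B3LYP-D3(BJ)/def2-SVP in the gas phase.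

I move to the second question and keep the same structures. With the saddle point and the minima on both sides kept as optimised at B3LYP-D3(BJ)/def2-SVP, the barrier in electronic energy above the separated molecules in the gas phase comes to 9.6 kcal/mol at B3LYP-D3(BJ)/def2-SVP, 15.2 kcal/mol at M06-2X/6-311+G(d,p), 15.7 kcal/mol at ωB97X-D/6-311+G(d,p), 20.1 kcal/mol at ωB97X-D/def2-TZVP and 17.4 kcal/mol at ωB97M-V/def2-TZVP.

Each of these can also be read as a shift. I take the level that made the geometries as my reference and go through the others one at a time.

Set against B3LYP-D3(BJ)/def2-SVP, M06-2X/6-311+G(d,p)//B3LYP-D3(BJ)/def2-SVP raises the barrier, counted from the separated molecules, by 5.6 kcal/mol; both barriers are in electronic energy in the gas phase.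

Next comes the second functional on the same basis set. Set against B3LYP-D3(BJ)/def2-SVP, ωB97X-D/6-311+G(d,p)//B3LYP-D3(BJ)/def2-SVP raises the barrier, counted from the separated molecules, by 6.1 kcal/mol; both barriers are in electronic energy in the gas phase.

I keep that functional and turn to the other basis set. Set against B3LYP-D3(BJ)/def2-SVP, ωB97X-D/def2-TZVP//B3LYP-D3(BJ)/def2-SVP raises the barrier, counted from the separated molecules, by 10.5 kcal/mol; both barriers are in electronic energy in the gas phase.

That leaves the third question, and I follow the path to the fused product.

The step shows a -13.4 kcal/mol reaction energy between the minima at the two ends of the path, in electronic energy at B3LYP-D3(BJ)/def2-SVP in the gas phase.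

The path ends with a -18.2 kcal/mol reaction energy between the minima at the two ends of the path, in electronic energy at ωB97M-V/def2-TZVP//B3LYP-D3(BJ)/def2-SVP in the gas phase.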